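In `CC(=O)O[B:4](OC(C)=O)[CH2:1][C:9](C)=[O:2]>>CC(=O)O[B:4](OC(C)=O)[O:2][C:9](C)=[CH2:1]`, the bond B4-O2 has to be made and the bond B4-C1 has to be broken. The step drawn here, read from left to right, is a 1,3-shift of boron from carbon to oxygen in an alpha-boryl ketone. The reactant is a neutral, open-chain molecule with no formal charge on any atom. Boron B4 is three-coordinate: it carries two acetate groups, each joined through an oxygen atom, and the methylene carbon C1. C1 bears two hydrogens and is joined to C9, the carbonyl carbon of a ketone. C9 carries a methyl group and the doubly bonded oxygen O2, which is bonded to no other atom. The four reacting atoms thus form a chain, B4, C1, C9, O2, with boron at one end and oxygen at the other. The step has one molecule on each side, and the oxygen that binds B4 is the ketone oxygen of that same molecule. Two further bonds change in the same step: C1-C9 rises to a double bond, and C9-O2 drops to a single bond. The two acetate groups stay on B4 as drawn, the methyl group stays on C9, and C1 keeps its two hydrogens. The product is an isomer of the reactant, and boron is three-coordinate in it as well: B4 now carries three oxygen atoms, O2 links B4 to C9, and C1 is a methylene end doubly bonded to C9. Counted from the reactant at its lowest located minimum: electronic energies, gas phase, geometries from B3LYP-D3(BJ)/def2-SVP throughout. 13.4 kcal/mol at M06-2X/def2-TZVP, 14.4 kcal/mol at ωB97M-V/def2-TZVP: this step's barrier moves by +1.0 kcal/mol between the two. Over 50 steps of the class, computed alike, that change has a median of +0.5 kcal/mol; its middle eight tenths run from +0.1 kcal/mol to +1.0 kcal/mol: this step lies at the upper edge of that span. A small median move, +0.5 kcal/mol: what counts on a next step of this class computed alike is the allowance, 0.5 kcal/mol around the barrier at M06-2X/def2-TZVP with the median added: it held in eight of ten or more of these steps. For this step the sum is 13.9 kcal/mol and the barrier at ωB97M-V/def2-TZVP 14.4 kcal/mol: 0.5 kcal/mol apart, within the allowance; without the median added the miss is 1.0 kcal/mol; this step is one of the 50 steps counted.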